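In the ketone `CC(C)(C)O[C:9]1=[C:7](Cl)[C@H:1]2CC[C@@H:2]1[C:8]2=[O:5]`, the carbonyl carbon C8 forms a bridge between C1 and C2, and each of these two atoms carries one hydrogen. A two-carbon chain links them on one side. On the other side, C1 is bonded to C7, which bears a chlorine, and C2 is bonded to C9, which bears a tert-butoxy group; C7 and C9 share the double bond. The neighbours of the two bridgehead carbons therefore differ.

The change as drawn is `CC(C)(C)O[C:9]1=[C:7](Cl)[C@H:1]2CC[C@@H:2]1[C:8]2=[O:5]>>CC(C)(C)O[C:9]1=[CH:2]CC[CH:1]=[C:7]1Cl.[C-:8]#[O+:5]`. The step drawn here, read from left to right, is a cheletropic loss of carbon monoxide from a cyclic ketone to a diene.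

Two bonds break, C1-C8 and C2-C8, and no new bond between separate atoms is drawn. The remaining ring is rewritten: C1-C7 rises to a double bond, C9-C2 rises to a double bond, and C7-C9 drops to a single bond. The carbon-oxygen bond C8-O5, drawn double in the ketone, is drawn triple in the departing molecule.

Do the different neighbours leave the two breaking bonds in different states at the transition state? How far has the ring been rewritten there, and how high is the barrier?

The calculation starts from a C1-C8 distance of 1.55 Å at the reactant end of the path and a C2-C8 distance of 1.55 Å. The optimised saddle point has lengths of 2.08 Å for C1-C8 and 2.11 Å for C2-C8 at the transition state. For the electronic changes, by bond order is meant the Wiberg bond order in the IAO basis, by charge the IAO charge, at B3LYP-D3(BJ)/def2-SVP. The two breaking bonds appear there as C1-C8 with a bond order of 0.41 at the transition state and C2-C8 with a bond order of 0.39. In terms of progress, C1-C8 has covered 55% of the way to its product bond order, and C2-C8 has covered 57% of the way to its product bond order. C2-C8 and C1-C8 are about equally far along at the transition state. The two breaking bonds have made 56% of their change in bond order on average at the transition state, and this is a central transition state.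

Within the ring, the same structure has C1-C7 with a bond order of 1.36 at the transition state, C9-C2 with a bond order of 1.34 and C7-C9 with a bond order of 1.31. The departing unit has C8-O5 with a bond order of 2.23. Its carbon carries 0.40 e on C8 at the reactant end of the path and 0.19 e on C8 at the transition state. Along the whole route, the path runs in one stage.

The energies remain to be placed on this path. Here, unless something else is named, barriers are counted from the minimum at the reactant end of the path and given in free energy (low modes after Grimme, 1 atm), in the gas phase, at ωB97M-V/def2-TZVP//B3LYP-D3(BJ)/def2-SVP. The calculation arrives at a barrier of 34.2 kcal/mol at ωB97M-V/def2-TZVP//B3LYP-D3(BJ)/def2-SVP in the gas phase, in free energy (low modes after Grimme, 1 atm), above the minimum at the reactant end of the path. The step ends with a reaction energy of -0.6 kcal/mol at ωB97M-V/def2-TZVP//B3LYP-D3(BJ)/def2-SVP in the gas phase, in free energy (low modes after Grimme, 1 atm), between the minima at the two ends of the path.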